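Bonds to make and break in `CC[C@@:6]1(c2ncco2)[CH2:4][C:5](=O)[O:9]1>>CC[C:6](c1ncco1)=[CH2:4].O=[C:5]=[O:9]`: C4-C5 and C6-O9 break, and each of the two fragments keeps atoms that were already joined. The step drawn here, read from left to right, is a loss of carbon dioxide from a beta-lactone ([2+2] cycloreversion to an alkene).

The reactant `CC[C@@:6]1(c2ncco2)[CH2:4][C:5](=O)[O:9]1` is a four-membered lactone, with C6, C4, C5 and O9 making up the ring. C5 is the carbonyl carbon and bears the exocyclic oxygen, and O9 is the ring oxygen that links C5 to C6. C4 is a ring methylene lying between C5 and C6. C6 is a drawn stereocentre: besides C4 and O9, it holds an ethyl group and an oxazole ring, attached through the ring carbon that stands between nitrogen and oxygen. Breaking C4-C5 parts the methylene from the carbonyl carbon, and breaking C6-O9 parts the ring oxygen from the substituted carbon. One product is `[CH2:4]=[C:6](CC)c1ncco1`, an alkene with a methylene end at C4 and its substituted end at C6, which has three neighbours and is a stereocentre no longer. C4-C6 rises to a double bond. The other product is `O=[C:5]=[O:9]`, built from C5, O9 and the exocyclic oxygen. O9-C5 rises to a double bond.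

A barrier is counted from the reactant at its lowest located minimum; one level serves throughout, B3LYP-D3(BJ)/def2-SVP, and the energies are electronic; the structures are the gas-phase ones throughout, and a solvent model is laid on them in single-point calculations. In the gas phase this step's barrier is 29.3 kcal/mol; in a conductor-like polarizable continuum model of acetonitrile it is 24.1 kcal/mol: the change of medium shifts the barrier by -5.2 kcal/mol. Taking the 172 counted steps of the class together, eight of ten shifts lie from -6.8 kcal/mol to -0.6 kcal/mol, around a median of -4.1 kcal/mol; this step is one of the counted; it lies within that span. Where a further step of this class comes in, the barrier in the conductor-like model of acetonitrile is estimated as the one in the gas phase less 4.1 kcal/mol; the margin on that is 3.5 kcal/mol, the farthest that the span runs from its median; the margin is on the shift alone, not on how true the continuum model is; with 3.5 kcal/mol of margin on 4.1 kcal/mol, eight cases of ten share the sign of the shift, while its size runs from -6.8 kcal/mol to -0.6 kcal/mol. Worked through for this step, 29.3 kcal/mol less 4.1 kcal/mol equals 25.2 kcal/mol; in the conductor-like model of acetonitrile the calculation finds 24.1 kcal/mol, a distance of 1.1 kcal/mol, inside the margin; without the 4.1 kcal/mol of the rule the gap is 5.2 kcal/mol. On the same geometries the more reliable ωB97M-V/def2-TZVP gives this step a gas-phase barrier of 38.2 kcal/mol.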